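Student: Which bonds change in this step, and how high is its barrier?

Tutor: Begin with the groups at the reacting atoms in the reaction as drawn, `C[C@@H]1[C@@H](C(F)(F)F)[C@:4]2(C)[N:6]=[N:5][C@H:3]1[N:2]=[N:9]2>>C[C@@H]1[C@@H](C(F)(F)F)[C:4](C)=[N:6][N:5]=[CH:3]1.[N:2]#[N:9]`. C4 bears a methyl group, and its ring neighbour bears the trifluoromethyl group. C3 bears one hydrogen, and its ring neighbour bears a methyl group. The step drawn here, read from left to right, is a retro-Diels-Alder loss of dinitrogen from the bicyclic adduct of an azine and an alkene. The reactant is a bicycle with C3 and C4 as its bridgeheads. Three bridges of two atoms join them: N2 and N9, N5 and N6, and the two saturated carbons with their substituents. Each nitrogen bridge carries a nitrogen-nitrogen double bond. C4-N9 and N2-C3 break, which releases N2 and N9 as dinitrogen, and N9-N2 rises to a triple bond. In the ring that remains, C4-N6 and C3-N5 each rise to a double bond, and N5-N6 drops to a single bond. The product `CC1=NN=C[C@H](C)[C@H]1C(F)(F)F` is a six-membered ring. New in it is the unit of two carbon-nitrogen double bonds joined through a nitrogen-nitrogen single bond.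

On geometries from B3LYP-D3(BJ)/def2-SVP throughout: electronic energies in the gas phase, with barriers from the reactant at its lowest located minimum. This step's barrier is 9.8 kcal/mol at B3LYP-D3(BJ)/def2-SVP and 8.6 kcal/mol at B3LYP-D3(BJ)/def2-TZVP: it moves by -1.2 kcal/mol. For that change the class's median is -1.3 kcal/mol over 376 steps computed alike; eight of ten lie between -1.5 kcal/mol and -1.1 kcal/mol; this step lies inside that span. What carries over to a next step computed alike is the barrier at B3LYP-D3(BJ)/def2-SVP plus the class's median, with an allowance of 0.2 kcal/mol, as an estimate of the barrier at B3LYP-D3(BJ)/def2-TZVP: in the class itself that held for eight of ten or more of the steps. Left as it stands, this step's 9.8 kcal/mol at B3LYP-D3(BJ)/def2-SVP lies 1.2 kcal/mol from its barrier at B3LYP-D3(BJ)/def2-TZVP; the class's median added gives a sum of 8.5 kcal/mol, 0.1 kcal/mol away: within the allowance. This step belongs to the 376 steps counted.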